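`[CH2:4]=[NH+:5][CH2-:1].N#CC[C:2]#[CH:9]`

The ring in which the bonds change holds five atoms, C1, N5, C4, C9 and C2, as the labels in `[CH2:4]=[NH+:5][CH2-:1].N#CC[C:2]#[CH:9]>>N#CC[C:2]1=[CH:9][CH2:4][NH:5][CH2:1]1` mark them. One molecule is an azomethine ylide: N5 bears one hydrogen and a formal positive charge, with a double bond to the methylene carbon C4 and a single bond to C1, a methylene carbon with a formal negative charge. The other molecule is a terminal alkyne, in which C9 bears the hydrogen and C2 completes the triple bond. On C2 sits a methylene group that carries a cyano group. As the two molecules join, C4-C9 forms at one end of the alkyne and C1-C2 forms at the other, while C4-N5 drops to a single bond and C9-C2 drops to a double bond. In the new five-membered ring, N5 is a neutral secondary amine nitrogen, C1 and C4 are neutral methylene carbons, and C9 and C2 are alkene carbons. This reaction's class has a card (the numbers of one class's reactions, counted together), which rests on 39 reactions of our own computing; each is, as drawn, a 1,3-dipolar cycloaddition of an azomethine ylide to an alkyne; these reactions all pair an azomethine ylide with a terminal alkyne; of each the card counts the path that bonds the substituted carbon of the alkyne to an unsubstituted carbon end of the dipole; in all they have 7 to 11 non-hydrogen atoms. Electronic energies throughout, at ωB97M-V/def2-TZVP//B3LYP-D3(BJ)/def2-SVP in the gas phase; barriers are measured from the separated molecules. With -0.1 kcal/mol as their median, eight of ten of the card's barriers fall between -2.4 kcal/mol and 1.9 kcal/mol. For a member left out, the estimate by the others' median lies 1.7 kcal/mol from its calculated barrier on the mean; it comes within two kcal/mol for 69% of the members. Left out in its turn, this reaction is given -0.1 kcal/mol. -1.9 kcal/mol is the barrier from this reaction's own calculation. The minus sign means that the saddle point lies below the separated molecules, which first bind to a complex. This barrier lies inside the span in which eight of ten of the card's barriers lie. At 1.8 kcal/mol too high, the estimate's miss is about as large as the card's mean error of 1.7 kcal/mol. Of the two forming bonds the card counts, in each reaction, the shorter and the longer; at the saddle point, the shorter forming bond (C1-C2 here) measures 2.39 Å to 2.53 Å in eight of ten of the card's reactions, 2.51 Å by the card's estimate and 2.53 Å in the calculation; the longer forming bond (C4-C9 here) measures 2.51 Å to 2.66 Å in eight of ten of the card's reactions, 2.55 Å by the card's estimate and 2.55 Å in the calculation.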